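`C[CH2:6][N:2]1[CH2:1][C@H:7]1C`

A three-membered ring holds N2, C1 and C7, with an ethyl group on N2 and a methyl group on C7: `C[CH2:6][N:2]1[CH2:1][C@H:7]1C>>C[CH2:6][CH2:1]/[N:2]=[CH:7]/C`. What changes in this step is this: a carbon-carbon bond forms, a carbon-carbon bond breaks, a carbon-nitrogen bond breaks and a carbon-nitrogen single bond becomes a double bond; the class of this step holds steps that start from one molecule, taken from two public data sets and computed anew, that share one pattern of such changes with it. For the class it counts which bonds change and which of them share an atom, nothing else in the molecule; no member has more than 10 non-hydrogen atoms. The reactant is an aziridine, and the product is an isomer of it, built from the same atoms. N2 is bonded to both ring carbons and to C6, the methylene carbon of the ethyl group. C1 is the ring methylene and bears two hydrogens. C7 bears one hydrogen and the methyl group, and it is the one stereocentre in the drawing. C6 and C1 are both bonded to N2, and no bond joins them in the reactant. In this step C6-N2 breaks and C6-C1 forms, which moves the ethyl group's methylene from nitrogen to the ring methylene. C1-C7 breaks, and that opens the ring. N2-C7 rises to a double bond. At the saddle point the reacting atoms form a ring of four atoms, running C6, C1, C7, N2. The product is an open-chain imine with no ring and no stereocentre. C1 now links C6 to N2, which gives nitrogen a propyl group, and C7 bears its methyl group, its hydrogen and the new double bond to N2, with the methyl and propyl groups drawn trans across it. The two barriers are taken from the minimum at the reactant end of the path; one level serves throughout, B3LYP-D3(BJ)/def2-SVP, for geometries and harmonic frequencies too; free energies are for an ideal gas at 1 atm, 298.15 K; in this class one molecule passes through the saddle point. From electronic to Gibbs free energy a barrier adds three changes: zero-point energy, thermal enthalpy, and entropy times minus the temperature. This step's barrier is 95.5 kcal/mol in electronic energy and 93.1 kcal/mol in free energy: a correction of -2.4 kcal/mol. 151 steps of the class are counted: their median correction is -3.0 kcal/mol, and four of five run from -4.1 kcal/mol to -1.5 kcal/mol; this step's correction lies inside that range. A margin of 1.5 kcal/mol around the electronic barrier less 3.0 kcal/mol took in at least four in five of these steps: keep it for a further step. For this step the median correction gives 92.5 kcal/mol, the computed barrier 93.1 kcal/mol: a gap of 0.6 kcal/mol, inside the margin.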